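`[O:9]=[CH2:4].C[C:3]1([NH2:6])CC[CH2:5]1`

Which groups sit on the atoms that react? C3 is a carbon of a four-membered ring of carbons, and it bears a methyl group and an amino group. The nitrogen of that amino group is N6, and one of its two hydrogens is H6. Next to C3 in the ring stands the methylene carbon C5. The second molecule is formaldehyde, with C4 as its carbon and O9 as its oxygen, and C4 carries two hydrogens and nothing else. The reaction as drawn is `[O:9]=[CH2:4].C[C:3]1([NH2:6])CC[CH2:5]1>>[H]/[N:6]=[C:3](/C)CC[CH2:5][CH2:4][OH:9]`.

What has to happen to get from the left side to the right? Two bonds form, C4-C5 and O9-H6, and two break, C5-C3 and N6-H6. C3-N6 rises to a double bond and C4-O9 drops to a single bond. On the right the four-membered ring is gone: a chain runs from C3 through two methylene carbons to C5, then on to C4, and it ends at O9, which carries the former H6. The methyl group stays on C3. The reacting atoms H6, N6, C3, C5, C4 and O9 form a ring of six atoms at the transition state.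

What should such a step cost? From the structures one would expect a costly step. The forecaster reasoned that a carbon-carbon sigma bond would have to break, and that such insertions would remain costly even with the nitrogen as activator. It reasoned that this bond would be poorly directed toward the formaldehyde carbon, which would leave the transition state weakly stabilized.

Which bond should move first? The forecaster reasoned that the polar part would lead. It thought the hydrogen on N6 would be acidic enough and O9 basic enough for O9-H6 to begin forming soon. From the structures one would expect the new bond to oxygen to start first and the ring carbon-carbon bond to break after it.

What shape should the path have? The forecaster pictured a transition state of central geometry, with the carbon-carbon bond breaking mostly behind it. The forecaster concluded that the path would run in two stages, with a second distinguishable phase behind the one transition state.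

What does the calculation find? Two conventions come first. In what follows, energies are given in electronic energy at B3LYP-D3(BJ)/def2-SVP in the gas phase, unless something else is named, and a barrier is counted from the complex of the two partners. For the progress of the bonds, the bond orders are of Wiberg's kind, in the IAO basis and the charges are IAO charges.

Where do the atoms stand on the climb? The atoms to watch are C5, the carbon shared by C5-C3 and C4-C5, and H6, the hydrogen shared by N6-H6 and O9-H6. At 25% of the stretch of the path in which the bonds change the electronic energy at B3LYP-D3(BJ)/def2-SVP in the gas phase is 34.6 kcal/mol above the complex of the two partners, with C4-C5 at 2.42 Å (bond order 0.21), O9-H6 at 1.80 Å (0.07), C5-C3 at 2.21 Å (0.49), N6-H6 at 1.03 Å (0.83).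

Where does the transition state lie? The transition state lies at 36% of the stretch of the path in which the bonds change. The blind forecast that the transition state would be central does not hold: judged by how far the bond changes have come, the transition state is early. Among the bonds there, the two at C5 are the pair to compare. At the transition state, C4-C5 is less advanced than C5-C3, and C4-C5 is further along than O9-H6 at the transition state. The two bonds to H6 make the second pair: N6-H6 and O9-H6 are about equally far along at the transition state.

How high is the pass? The calculation gives a barrier of 36.4 kcal/mol in electronic energy above the complex of the two partners at B3LYP-D3(BJ)/def2-SVP in the gas phase. Beside it the calculation places a barrier of 45.0 kcal/mol in electronic energy above the complex of the two partners at ωB97M-V/def2-TZVP//B3LYP-D3(BJ)/def2-SVP in the gas phase. The blind forecast of 41.0 kcal/mol for the barrier in electronic energy above the complex of the two partners at B3LYP-D3(BJ)/def2-SVP in the gas phase was 4.6 kcal/mol too high.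

Do the bonds change together or one after the other? Along the path C5-C3 changes before N6-H6, and along the path N6-H6 and O9-H6 change together. In figures, C5-C3 is half changed at 26% of the stretch of the path in which the bonds change, and N6-H6 is half changed at 53% of that stretch. The forecast that C5-C3 would break mostly after the transition state does not hold: the bond is already half changed before the transition state. Now O9-H6 and C5-C3. The blind forecast that O9-H6 would change before C5-C3 along the path does not hold: along the path O9-H6 lags behind C5-C3. As for the form of the path, the forecast that the path would run in two stages does not hold: the path runs in one stage.

What is there to see on the far side of the transition state? The same four bonds tell it, with the two new ones, C4-C5 and O9-H6, as the pair to watch. At 75% of the stretch of the path in which the bonds change the electronic energy at B3LYP-D3(BJ)/def2-SVP in the gas phase is 1.3 kcal/mol below the complex of the two partners, with C4-C5 at 1.73 Å (bond order 0.94), O9-H6 at 0.99 Å (0.72), C5-C3 at 2.63 Å (0.01), N6-H6 at 1.63 Å (0.16). At 75% of that stretch the path is not yet at its end: the energy there lies 24.9 kcal/mol above the minimum at the product end of the path. The step has a reaction energy of -26.2 kcal/mol in electronic energy between the minima at the two ends of the path at B3LYP-D3(BJ)/def2-SVP in the gas phase.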